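The first reaction is `c1no[cH:13][n:4]1>>c1n[o+][c-:13][nH:4]1`, and the second reaction is `c1c[c:12]([NH2:10])[c:5]([CH3:3])o1>>[H]/[N:10]=[C:12]1/C=CO[C:5]1=[CH2:3].[H][H]`. Do the barriers of these reactions keep their order and their distance from each other on the way from electronic energy to free energy?

Start with the first reaction. `c1no[cH:13][n:4]1` is a five-membered oxadiazole ring: two carbons, two nitrogens and one oxygen, with a hydrogen on each carbon and nothing else attached. C13 is the carbon bonded to both the ring oxygen and N4, and it carries H13. N4 is a ring nitrogen with no hydrogen at the start. The change as drawn is the move of one hydrogen to the neighbouring ring atom: C13-H13 breaks and N4-H13 forms. In the product `c1n[o+][c-:13][nH:4]1` N4 bears the former H13. C13 is left with its two ring neighbours and is drawn with a formal negative charge, and the ring oxygen next to it is drawn with a formal positive charge. The other carbon keeps its hydrogen, and the other nitrogen, the one bonded to oxygen, stays bare. The ring is still there, with the same five atoms in the same sequence. No atom leaves.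

Now the second reaction. `c1c[c:12]([NH2:10])[c:5]([CH3:3])o1` is a furan, again a five-membered ring, here with one oxygen and four carbons. C5, next to the ring oxygen, bears a methyl group whose carbon is C3. C12, the ring neighbour of C5, bears an amino group whose nitrogen is N10. Methyl group and amino group stand on adjacent ring carbons. H3 is one of the methyl hydrogens, and H10 is one of the two amino hydrogens. C3-H3 breaks, N10-H10 breaks, and H3-H10 forms: the two hydrogens depart as dihydrogen, `[H][H]`. What stays is `[H]/[N:10]=[C:12]1/C=CO[C:5]1=[CH2:3]`. C3-C5 rises to a double bond, which gives a methylene group outside the ring. C12-N10 rises to a double bond, which gives an imine that keeps one hydrogen on N10. C5-C12 drops to a single bond. The ring oxygen and the two unlabelled ring carbons stay in place, with a double bond drawn between these two carbons. At the transition state the reacting atoms H10, N10, C12, C5, C3 and H3 form a ring of six atoms.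

Set side by side, both reactions start from a five-membered ring with an oxygen in it, both break a carbon-hydrogen bond, and both change what nitrogen is bonded to. In the first reaction nitrogen takes up a hydrogen; in the second reaction nitrogen gives one away. The first reaction changes two bonds and writes formal charges into its product; the second reaction changes six bonds and writes none. The hydrogen of the first reaction moves between two atoms that are bonded to each other; the two hydrogens of the second reaction start on atoms that are three bonds apart. Much else differs, as the drawings show. On the count of molecules and on hydrogen, the second reaction turns one molecule into two, the first reaction one into one; in both a hydrogen is among the atoms whose bonds form or break.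

Before any energy comes the convention. All barriers here stand at ωB97M-V/def2-TZVP on geometries from B3LYP-D3(BJ)/def2-SVP in the gas phase; each barrier is counted from the minimum at the reactant end of the path. The frequencies at B3LYP-D3(BJ)/def2-SVP give the zero-point and thermal terms; the temperature is 298.15 K. The first reaction's barrier in kcal/mol: electronic energy 75.9; with zero-point energy 71.5; enthalpy 71.6; free energy (harmonic, 1 atm) 71.4; free energy (low modes after Grimme, 1 M) 71.4. The barrier of the second reaction, kind by kind, in kcal/mol: 77.7 (electronic energy), 73.2 (with zero-point energy), 72.3 (enthalpy), 74.7 (free energy, harmonic, 1 atm), 74.3 (free energy, low modes after Grimme, 1 M).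

What does zero-point energy do to each barrier? In the calculation, zero-point energy shifts the first reaction's barrier by -4.4 kcal/mol and the second's by -4.5 kcal/mol: the two steps are about the same. The next step to ask about is the one from enthalpy to free energy. Here going from enthalpy to free energy (harmonic, 1 atm) moves the second reaction's barrier by +2.4 kcal/mol and the first reaction's by -0.2 kcal/mol: the second reaction's step is the higher by 2.6 kcal/mol.

How do the two zero-point steps stand among other computed reactions of their own type? The first reaction's zero-point step, -4.4 kcal/mol, lies below the first tenth of the 5,363 computed reactions in which one molecule stays one: median -2.2 kcal/mol, first and last tenth -3.9 kcal/mol and -0.9 kcal/mol. Among the 1,588 computed reactions in which one molecule ends as more the zero-point step has a median of -4.2 kcal/mol and its first and last tenth at -6.1 kcal/mol and -2.3 kcal/mol: the second reaction's, -4.5 kcal/mol, lies between these two tenths.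

The last kind of energy also moves the standard state. Moving the standard state from 1 atm to 1 M leaves both free-energy barriers as they are: in each reaction one species goes in and one saddle point comes out.

That brings back the opening question. Followed from one end to the other, in electronic energy the second reaction's barrier is the higher by 1.8 kcal/mol, in free energy (low modes after Grimme, 1 M) by 2.9 kcal/mol: the gap has grown by 1.1 kcal/mol. Set against other pairs, this pair's two zero-point steps are about the same; in 73 of 100 pairs of this kind the zero-point step is the lower for the reaction whose molecule ends as more.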